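`CCC(=O)[c:2]1[cH:9][cH:12][cH:1][c:5]([O:8][CH2:7][CH:3]=[CH2:4])[cH:6]1`

The ring carbon C6 carries one hydrogen and stands between two substituted ring carbons: C5 bears the allyl ether oxygen O8, and C2 bears the propanoyl group. O8 is joined to the methylene end C7 of the allyl chain, and the far end of that chain, C4, is a terminal alkene carbon. The reaction as drawn is `CCC(=O)[c:2]1[cH:9][cH:12][cH:1][c:5]([O:8][CH2:7][CH:3]=[CH2:4])[cH:6]1>>CCC(=O)[C:2]1=[CH:9][CH:12]=[CH:1][C:5](=[O:8])[C@H:6]1[CH2:4][CH:3]=[CH2:7]`. The step drawn here, read from left to right, is a Claisen-type [3,3]-sigmatropic rearrangement of an allyl vinyl or allyl aryl ether, sulfide or amine.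

The C6-C4 bond forms and the O8-C7 bond breaks. In the same step, C5-O8 rises to a double bond, C7-C3 rises to a double bond, and C3-C4 drops to a single bond. The atoms O8, C7, C3, C4, C6 and C5 make up the ring of six atoms at the transition state, a chair. In the product, C6 is a saturated ring carbon that holds its hydrogen and the allyl chain, now bound through C4. C5 is a ketone carbon, and the propanoyl group stays on C2.

The forecaster reasoned that the propanoyl group would withdraw electron density from the ring. It expected C6 to be less willing to attack C4 and the barrier to be raised somewhat. The forecaster reasoned that the new carbonyl group and the extended conjugation would balance the lost aromatic ring. It expected an endothermic step.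

Unless the sentence names something else, read every energy as electronic energy at ωB97M-V/def2-TZVP on geometries from B3LYP-D3(BJ)/def2-SVP in the gas phase and every barrier as measured from the reactant at its lowest located minimum. The saddle point stands at a 38.9 kcal/mol barrier above the reactant at its lowest located minimum, in electronic energy at ωB97M-V/def2-TZVP//B3LYP-D3(BJ)/def2-SVP in the gas phase. The blind forecast of 36.0 kcal/mol for the barrier in electronic energy above the reactant at its lowest located minimum at ωB97M-V/def2-TZVP//B3LYP-D3(BJ)/def2-SVP in the gas phase came out 2.9 kcal/mol too low.

Zero-point energy is the vibrational energy that a molecule retains even in its lowest vibrational state. With this term included, the calculation arrives at a 37.5 kcal/mol barrier above the reactant at its lowest located minimum, in electronic energy with zero-point energy at ωB97M-V/def2-TZVP//B3LYP-D3(BJ)/def2-SVP in the gas phase. The barrier, counted from the reactant at its lowest located minimum, falls by 1.4 kcal/mol when electronic energy with zero-point energy takes the place of electronic energy at B3LYP-D3(BJ)/def2-SVP in the gas phase. The next kind of energy yields a 37.1 kcal/mol barrier above the reactant at its lowest located minimum, in enthalpy at ωB97M-V/def2-TZVP//B3LYP-D3(BJ)/def2-SVP in the gas phase. The barrier, counted from the reactant at its lowest located minimum, falls by 1.8 kcal/mol when enthalpy takes the place of electronic energy at B3LYP-D3(BJ)/def2-SVP in the gas phase.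

Free energy comes next, with a 38.6 kcal/mol barrier above the reactant at its lowest located minimum, in free energy (harmonic, 1 atm) at ωB97M-V/def2-TZVP//B3LYP-D3(BJ)/def2-SVP in the gas phase. The barrier, counted from the reactant at its lowest located minimum, moves by 0.3 kcal/mol when free energy (harmonic, 1 atm) takes the place of electronic energy at B3LYP-D3(BJ)/def2-SVP in the gas phase: the two values count as about the same. The treatment of the low modes gives a 38.1 kcal/mol barrier above the reactant at its lowest located minimum, in free energy (low modes after Grimme, 1 atm) at ωB97M-V/def2-TZVP//B3LYP-D3(BJ)/def2-SVP in the gas phase. The barrier, counted from the reactant at its lowest located minimum, moves by 0.8 kcal/mol when free energy (low modes after Grimme, 1 atm) takes the place of electronic energy at B3LYP-D3(BJ)/def2-SVP in the gas phase: the two values count as about the same. The other standard state gives a 38.6 kcal/mol barrier above the reactant at its lowest located minimum, in free energy (harmonic, 1 M) at ωB97M-V/def2-TZVP//B3LYP-D3(BJ)/def2-SVP in the gas phase. With the low modes treated again, the calculation has a 38.1 kcal/mol barrier above the reactant at its lowest located minimum, in free energy (low modes after Grimme, 1 M) at ωB97M-V/def2-TZVP//B3LYP-D3(BJ)/def2-SVP in the gas phase.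

Now the level of theory. The barrier in electronic energy above the reactant at its lowest located minimum in the gas phase, always with the saddle point and the minima on both sides as optimised at B3LYP-D3(BJ)/def2-SVP, comes to 33.0 kcal/mol at B3LYP-D3(BJ)/def2-SVP, 35.1 kcal/mol at B3LYP/6-31G(d), 40.8 kcal/mol at ωB97X-D/def2-SVP and 38.9 kcal/mol at ωB97M-V/def2-TZVP. Going from B3LYP-D3(BJ)/def2-SVP to B3LYP/6-31G(d)//B3LYP-D3(BJ)/def2-SVP, in electronic energy in the gas phase, raises the barrier, counted from the reactant at its lowest located minimum, by 2.1 kcal/mol. Going from B3LYP-D3(BJ)/def2-SVP to ωB97X-D/def2-SVP//B3LYP-D3(BJ)/def2-SVP, in electronic energy in the gas phase, raises the barrier, counted from the reactant at its lowest located minimum, by 7.8 kcal/mol.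

The step leads on to the product. The path has a reaction energy that comes to 10.6 kcal/mol between the minima at the two ends of the path, in electronic energy at B3LYP-D3(BJ)/def2-SVP in the gas phase. The step shows a reaction energy that comes to 9.4 kcal/mol between the minima at the two ends of the path, in electronic energy at ωB97M-V/def2-TZVP//B3LYP-D3(BJ)/def2-SVP in the gas phase. The calculation also has a reaction energy that comes to 9.3 kcal/mol between the reactant and the product, each at its lowest located minimum, in electronic energy at ωB97M-V/def2-TZVP//B3LYP-D3(BJ)/def2-SVP in the gas phase. The blind forecast of 4.0 kcal/mol for the reaction energy in electronic energy between the reactant and the product, each at its lowest located minimum at ωB97M-V/def2-TZVP//B3LYP-D3(BJ)/def2-SVP in the gas phase came out 5.3 kcal/mol too low.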